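Which bonds have to be made and broken in `CCO[C@]1(C)C[C@H:2]2[CH:4]=[N:5][C@@H:9]1[N:1]=[N:3]2>>CCO[C@]1(C)C[CH:2]=[CH:4][N:5]=[CH:9]1.[N:3]#[N:1]`?

The step drawn here, read from left to right, is a retro-Diels-Alder loss of dinitrogen from the bicyclic adduct of an azine and an alkene.

Two bonds break, C2-N3 and N1-C9, and every other change lies in the order of bonds already present.

What does the reactant hold at these atoms? In `CCO[C@]1(C)C[C@H:2]2[CH:4]=[N:5][C@@H:9]1[N:1]=[N:3]2`, C2 and C9 are the bridgeheads of a bicycle, each bearing one hydrogen. Three bridges of two atoms join them. N3 on C2 and N1 on C9 form the bridge with the nitrogen-nitrogen double bond. C4 on C2 and N5 on C9 form the bridge with the carbon-nitrogen double bond. The third bridge has a methylene group on C2 and, on C9, a quaternary carbon bearing the ethoxy group and a methyl group.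

What is new in the products? N1 and N3 depart as dinitrogen, `[N:3]#[N:1]`, in which N3-N1 is a triple bond. The remaining ring, `CCO[C@@]1(C)[CH:9]=[N:5][CH:4]=[CH:2]C1`, has six atoms. In it, C2-C4 rises to a double bond, C9-N5 rises to a double bond, and N5-C4 drops to a single bond. C2, C4 and C9 each bear one hydrogen, and N5 bears none.

Gas phase, electronic energies, barriers from the reactant at its lowest located minimum; the geometries come from B3LYP-D3(BJ)/def2-SVP. From B3LYP-D3(BJ)/def2-SVP to ωB97M-V/def2-TZVP this step's barrier goes from 7.6 kcal/mol to 10.8 kcal/mol: by +3.2 kcal/mol. In its class, 376 steps computed alike, the same change comes to +3.3 kcal/mol in the median and to between +2.8 kcal/mol and +3.8 kcal/mol in eight of ten: this step lies inside that span. The rule to carry over to a next step of this class computed alike: barrier at B3LYP-D3(BJ)/def2-SVP plus the class's median gives the barrier at ωB97M-V/def2-TZVP, within 0.5 kcal/mol for eight of ten or more of the steps counted. Taken as it is, this step's barrier at B3LYP-D3(BJ)/def2-SVP misses the one at ωB97M-V/def2-TZVP by 3.2 kcal/mol; with the median added the sum reads 10.9 kcal/mol and misses by 0.1 kcal/mol: within the allowance. This step belongs to the 376 steps counted.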